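In `CC(C)(C)C[S:9][O:4][CH2:5][C:1]#[CH:3]>>CC(C)(C)C[S@:9]([CH:3]=[C:1]=[CH2:5])=[O:4]`, the bonds to make and break are plain: C3-S9 forms and C5-O4 breaks. C3 is the end carbon of the triple bond, and C5 is the methylene carbon on O4. The sulfur picks up the alkyne end of the chain, and the oxygen lets go of the methylene end. C1-C5 rises to a double bond, and O4-S9 rises to a double bond too. C3-C1, drawn triple on the left, is drawn double on the right. At the transition state the reacting atoms form a ring of five atoms: S9, O4, C5, C1 and C3.

The step drawn here, read from left to right, is a [2,3]-sigmatropic rearrangement of a propargylic sulfenate to an allenyl sulfoxide.

Before planning anything around this step, I want to know how high the climb is. Which kind of energy should that number be in? From where is it counted? Where does the step end?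

Energies are given in electronic energy at ωB97M-V/def2-TZVP//B3LYP-D3(BJ)/def2-SVP in the gas phase, unless something else is named, and a barrier is counted from the reactant at its lowest located minimum. For this saddle point the calculation finds a barrier in electronic energy above the reactant at its lowest located minimum at ωB97M-V/def2-TZVP//B3LYP-D3(BJ)/def2-SVP in the gas phase that comes to 23.1 kcal/mol. That figure is the bare electronic one, and the vibrations come in next. With zero-point energy included, the step shows a barrier in electronic energy with zero-point energy above the reactant at its lowest located minimum at ωB97M-V/def2-TZVP//B3LYP-D3(BJ)/def2-SVP in the gas phase that comes to 21.6 kcal/mol. The enthalpy of activation is the heat it takes, at constant pressure, to bring the reactant to the transition state. On that scale the step has a barrier in enthalpy above the reactant at its lowest located minimum at ωB97M-V/def2-TZVP//B3LYP-D3(BJ)/def2-SVP in the gas phase that comes to 21.3 kcal/mol. Free energy comes next, with a barrier in free energy (harmonic, 1 atm) above the reactant at its lowest located minimum at ωB97M-V/def2-TZVP//B3LYP-D3(BJ)/def2-SVP in the gas phase that comes to 22.5 kcal/mol. Another treatment of the low modes gives a barrier in free energy (low modes after Grimme, 1 atm) above the reactant at its lowest located minimum at ωB97M-V/def2-TZVP//B3LYP-D3(BJ)/def2-SVP in the gas phase that comes to 22.0 kcal/mol. The other standard state brings a barrier in free energy (harmonic, 1 M) above the reactant at its lowest located minimum at ωB97M-V/def2-TZVP//B3LYP-D3(BJ)/def2-SVP in the gas phase that comes to 22.5 kcal/mol and a barrier in free energy (low modes after Grimme, 1 M) above the reactant at its lowest located minimum at ωB97M-V/def2-TZVP//B3LYP-D3(BJ)/def2-SVP in the gas phase that comes to 22.0 kcal/mol.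

Then there is the starting point. The step starts from one molecule, with no partners to bring together. The path has a starting point of its own, and from there the calculation gives a barrier in electronic energy above the minimum at the reactant end of the path at ωB97M-V/def2-TZVP//B3LYP-D3(BJ)/def2-SVP in the gas phase that comes to 23.1 kcal/mol.

Now the end of the path. The step has a 5.6 kcal/mol reaction energy in electronic energy between the minima at the two ends of the path at B3LYP-D3(BJ)/def2-SVP in the gas phase. The step also has a -2.9 kcal/mol reaction energy in electronic energy between the minima at the two ends of the path at ωB97M-V/def2-TZVP//B3LYP-D3(BJ)/def2-SVP in the gas phase.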